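`COc1cccc([C:7]2=[C:9](C)[CH2:4]C[CH2:1]2)c1`

Start with the drawing, as you would with any substrate. The reactant is a five-membered carbon ring with one double bond. That double bond joins C7 and C9. C7 carries a phenyl ring with a methoxy group in the meta position, and C9 carries a methyl group. Next to C9 stands C4, and next to C7 stands C1; each of these is a methylene carbon. The remaining ring carbon, which has no label, is a methylene that links C4 and C1. The two hydrogens to watch are H4 on C4 and H1 on C1.

With labels, the step is `COc1cccc([C:7]2=[C:9](C)[CH2:4]C[CH2:1]2)c1>>COc1cccc([C:7]2=[CH:1]C[CH:4]=[C:9]2C)c1.[H][H]`. The step drawn here, read from left to right, is a loss of dihydrogen from a five-membered ring (a 1,4-elimination across the ring).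

Put the two sides against each other. H4-C4 and C1-H1 break, H4-H1 forms, and the pair of hydrogens leaves as one molecule. The ring bonds change as well: C9-C7 drops to a single bond, while C4-C9 and C7-C1 each rise to a double bond. The ring keeps all its carbons and ends up with two double bonds. The aryl and methyl groups stay where they were. What the drawing leaves open is the energy cost of this change and the timing of the bonds, and the calculation speaks to both.

Some ground rules come in here. For the energies, what follows is electronic energy at B3LYP-D3(BJ)/def2-SVP in the gas phase, with each barrier counted from the minimum at the reactant end of the path, wherever nothing else is named. For the bonds, the charges are IAO charges and the bond orders are of Wiberg's kind, in the IAO basis.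

Start with H4 and H1 and the carbons that carry them, C4 and C1. 8% into the stretch of the path in which the bonds change, the electronic energy at B3LYP-D3(BJ)/def2-SVP in the gas phase stands at 31.8 kcal/mol above the minimum at the reactant end of the path; H4-H1 is 1.50 Å long (bond order 0.06), H4-C4 is 1.24 Å long (0.84), C1-H1 is 1.23 Å long (0.85).

Where on the path does the transition state stand? The transition state comes at 41% of the stretch of the path in which the bonds change.

How high is it? The climb comes out as a 60.8 kcal/mol barrier in electronic energy above the minimum at the reactant end of the path at B3LYP-D3(BJ)/def2-SVP in the gas phase. Right beside it, the calculation has a 64.5 kcal/mol barrier in electronic energy above the minimum at the reactant end of the path at ωB97M-V/def2-TZVP//B3LYP-D3(BJ)/def2-SVP in the gas phase.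

How far have H4-H1, H4-C4 and C1-H1 come at the transition state? Early or late is judged here by the bond orders: on average the three forming and breaking bonds have come 55% of their way at the transition state (early under 40%, late over 60%), which makes it central; the place on the way, in per cent of the stretch, is a second measure.

And the two bonds to carbon, H4-C4 and C1-H1: do they change one after the other, or as a pair? Along the path H4-C4 and C1-H1 change together. H4-C4 and C1-H1 are about equally far along at the transition state.

Now turn to H4-H1, H4-C4 and C1-H1 once more, on the product side of the transition state. 93% into the stretch of the path in which the bonds change, the electronic energy at B3LYP-D3(BJ)/def2-SVP in the gas phase stands at 44.9 kcal/mol above the minimum at the reactant end of the path; H4-H1 is 0.77 Å long (bond order 0.91), H4-C4 is 2.12 Å long (0.05), C1-H1 is 2.10 Å long (0.05). The path goes on beyond the point at 93% of that stretch: the energy there is still 12.9 kcal/mol above the minimum at the product end of the path. The calculation gives a reaction energy of 32.0 kcal/mol in electronic energy between the minima at the two ends of the path at B3LYP-D3(BJ)/def2-SVP in the gas phase.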